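Which bonds change, and between which labelled atoms, in the step `Fc1ccc([C:1]#[N+:5][O-:7])cc1.CO[C:4]#[CH:6]>>CO[c:4]1[o:7][n:5][c:1](-c2ccc(F)cc2)[cH:6]1`? A para-fluorophenyl group sits on C1 of the nitrile oxide, next to N5, and a methoxy group sits through its oxygen on C4 of the alkyne, next to C6, which carries one hydrogen. The step drawn here, read from left to right, is a 1,3-dipolar cycloaddition of a nitrile oxide to an alkyne. In `[O-:7][N+:5]#[C:1]c1ccc(F)cc1` C1 is triply bonded to N5, which bears the formal positive charge, and N5 is singly bonded to O7, which bears the formal negative charge. In `[CH:6]#[C:4]OC` the triple bond joins C4 and C6, and C6 is the terminal carbon. Two bonds form: C1-C6 joins the carbon bearing the aryl group to the terminal alkyne carbon, and O7-C4 joins the oxygen of the nitrile oxide to the carbon bearing the methoxy group. C1-N5 drops to a double bond, and C6-C4 drops to a double bond as well. The product `CO[c:4]1[cH:6][c:1](-c2ccc(F)cc2)[n:5][o:7]1` has a five-membered ring of O7, N5, C1, C6 and C4, and it carries no formal charges. The level is B3LYP-D3(BJ)/def2-SVP throughout, and the kind of energy is electronic; the zero of every barrier is the separated molecules; nothing was optimised in a solvent model: the gas-phase geometries are kept, and the energy in such a model is computed on them as they are. This step's barrier stands at 8.1 kcal/mol in the gas phase and at 9.5 kcal/mol in a conductor-like polarizable continuum model of toluene; that makes a shift of +1.4 kcal/mol. With 285 steps of this class counted, the shift of the barrier has +1.1 kcal/mol as its median and +0.6 kcal/mol to +1.6 kcal/mol as the span of eight in ten; this step is one of the counted; it lies within that span. When a further step of the class is taken up, the estimate of the barrier in the conductor-like model of toluene is the value in the gas phase plus 1.1 kcal/mol, the margin being 0.5 kcal/mol (so far does the span reach from its median); the margin tells how well the one medium's barrier can stand in for the other's, nothing on the continuum model's accuracy. For the step at hand, 8.1 kcal/mol plus 1.1 kcal/mol gives 9.2 kcal/mol, beside 9.5 kcal/mol computed in the conductor-like model of toluene; the gap, 0.3 kcal/mol, lies inside the margin; the barrier in the gas phase, left as it is, lies 1.4 kcal/mol from the value computed in the conductor-like model of toluene.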